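Read the drawing first: `C[N:3]=[N+:8]=[N-:4].CCOC(=O)C[C:7]#[CH:9]>>CCOC(=O)C[c:7]1[n:3](C)[n:8][n:4][cH:9]1`. N3 carries the methyl group, N4 is the bare end of the azide, and N8 sits between them. C9 is the alkyne end and carries a hydrogen. C7 carries a methylene group that leads on to the ethyl ester. Bonds N3-C7 and N4-C9 form. The product is a five-membered ring of three nitrogens and two carbons, with the methyl group and the ester chain on neighbouring ring atoms.

The step drawn here, read from left to right, is a 1,3-dipolar cycloaddition of an azide to an alkyne.

The forecaster reasoned that the methylene would cut the ester off from the triple bond, so the alkyne would be only weakly activated. The forecaster thought the azide would be an ordinary and unactivated dipole. The forecaster expected the methyl group and the chain on adjacent positions to add a penalty at the transition state. The forecaster concluded that the step would be slow. The forecaster reasoned that two strong new sigma bonds and the loss of the high-energy azide would make the step strongly exothermic.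

Now for numbers. What follows is electronic energy at ωB97M-V/def2-TZVP on geometries from B3LYP-D3(BJ)/def2-SVP in the gas phase, with each barrier counted from the separated molecules, wherever nothing else is named.

The calculation arrives at a 17.3 kcal/mol barrier at ωB97M-V/def2-TZVP//B3LYP-D3(BJ)/def2-SVP in the gas phase, in electronic energy, above the separated molecules. On the barrier: the blind forecast of 27.0 kcal/mol for the barrier in electronic energy above the separated molecules at ωB97M-V/def2-TZVP//B3LYP-D3(BJ)/def2-SVP in the gas phase lies 9.7 kcal/mol over the calculated value.

Next comes the same saddle point, one kind of energy at a time. With zero-point energy included, the step has an 18.6 kcal/mol barrier at ωB97M-V/def2-TZVP//B3LYP-D3(BJ)/def2-SVP in the gas phase, in electronic energy with zero-point energy, above the separated molecules. Enthalpy gives a 17.9 kcal/mol barrier at ωB97M-V/def2-TZVP//B3LYP-D3(BJ)/def2-SVP in the gas phase, in enthalpy, above the separated molecules. Free energy gives a 31.3 kcal/mol barrier at ωB97M-V/def2-TZVP//B3LYP-D3(BJ)/def2-SVP in the gas phase, in free energy (harmonic, 1 atm), above the separated molecules. Treating the low modes after Grimme gives a 31.8 kcal/mol barrier at ωB97M-V/def2-TZVP//B3LYP-D3(BJ)/def2-SVP in the gas phase, in free energy (low modes after Grimme, 1 atm), above the separated molecules.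

Note to self on the reference: the standard state is the fixed pressure or concentration at which every species in a free energy is counted, and for dissolved molecules it is a fixed molarity.

Changing the standard state gives a 29.4 kcal/mol barrier at ωB97M-V/def2-TZVP//B3LYP-D3(BJ)/def2-SVP in the gas phase, in free energy (harmonic, 1 M), above the separated molecules. The Grimme treatment at that standard state gives a 29.9 kcal/mol barrier at ωB97M-V/def2-TZVP//B3LYP-D3(BJ)/def2-SVP in the gas phase, in free energy (low modes after Grimme, 1 M), above the separated molecules.

Next the levels, on unchanged geometries: the barrier in electronic energy above the separated molecules in the gas phase, always with the saddle point and the minima on both sides as optimised at B3LYP-D3(BJ)/def2-SVP, comes to 10.7 kcal/mol at B3LYP-D3(BJ)/def2-SVP, 20.0 kcal/mol at M06-2X/def2-TZVP, 17.1 kcal/mol at ωB97X-D/6-311+G(d,p) and 17.3 kcal/mol at ωB97M-V/def2-TZVP. Taking the geometry's own level as the reference, in electronic energy in the gas phase, the change from B3LYP-D3(BJ)/def2-SVP to M06-2X/def2-TZVP//B3LYP-D3(BJ)/def2-SVP raises the barrier, counted from the separated molecules, by 9.3 kcal/mol. For the other range-separated comparison, in electronic energy in the gas phase, the change from B3LYP-D3(BJ)/def2-SVP to ωB97X-D/6-311+G(d,p)//B3LYP-D3(BJ)/def2-SVP raises the barrier, counted from the separated molecules, by 6.4 kcal/mol.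

Last, where the step leads. The path ends with a reaction energy of -71.6 kcal/mol at ωB97M-V/def2-TZVP//B3LYP-D3(BJ)/def2-SVP in the gas phase, in electronic energy, between the minima at the two ends of the path. The same path has a reaction energy of -69.8 kcal/mol at B3LYP-D3(BJ)/def2-SVP in the gas phase, in electronic energy, between the minima at the two ends of the path. The step has a reaction energy of -77.4 kcal/mol at ωB97M-V/def2-TZVP//B3LYP-D3(BJ)/def2-SVP in the gas phase, in electronic energy, between the separate, relaxed molecules of the two sides. The blind forecast of -60.0 kcal/mol for the reaction energy in electronic energy between the separate, relaxed molecules of the two sides at ωB97M-V/def2-TZVP//B3LYP-D3(BJ)/def2-SVP in the gas phase lies 17.4 kcal/mol over the calculated value.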